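`CO[C:8]1=[CH:1][C@@:11]2(C(F)(F)F)[C:9](=O)[O:4][C@@H:2]1[CH:7]=[CH:5]2>>O=[C:9]=[O:4].CO[c:8]1[cH:2][cH:7][cH:5][c:11](C(F)(F)F)[cH:1]1`

`CO[C@@:11]12[CH:5]=[CH:7][C@@H:2]([O:4][C:9]1=O)[C:8](OC)=[CH:1]2>>CO[c:11]1[cH:5][cH:7][cH:2][c:8](OC)[cH:1]1.O=[C:9]=[O:4]`

The pair shown is made of two reactions of a single class: from left to right as drawn, a retro-Diels-Alder loss of carbon dioxide from the bicyclic adduct of a 2-pyrone and an alkyne each time.

The two reactions differ in one group: the trifluoromethyl member carries a trifluoromethyl group on C11, and the methoxy member carries a methoxy group there. The left-hand side of each is a single bicyclic lactone, whose two bridgehead carbons are joined by three bridges of two atoms each. The bridgeheads are C11 and C2. One bridge is the C1-C8 double bond, with a methoxy group on C8; another is the C5-C7 double bond; the third is the lactone unit, with the carbonyl carbon C9 bonded to C11 and the ring oxygen O4 bonded to C2. The right-hand side of each is two molecules, carbon dioxide and a disubstituted benzene. Two bonds break: C11-C9 and C2-O4. The right-hand side has no bond between atoms that are unbonded on the left-hand side. O4-C9 rises to a double bond, and C9 and O4 leave as the carbon dioxide. The ring of C1, C8, C2, C7, C5 and C11, drawn with two double bonds on the left-hand side, is the benzene ring on the right-hand side. The changed group stands on C11 on both sides. On the left-hand side C11 is an atom whose bond breaks, and it lies three ring bonds from C2. On the right-hand side C11 is a carbon of the benzene ring, separated from C8 by C1.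

The four reaction energies are computed at B3LYP-D3(BJ)/def2-SVP for the gas phase; either member's reaction energy is a difference between the separate, relaxed molecules of the two sides: right-hand side less left-hand side; a difference of 1.0 kcal/mol or less is too close to call; above that, the lower reaction energy is the more negative or less positive one; the four numbers rest on the structures optimised at B3LYP-D3(BJ)/def2-SVP, on which the harmonic frequencies are computed at the same level; in the zero-point-corrected energy each molecule's electronic energy is raised by the zero-point energy of its harmonic vibrations.

In electronic energy, -48.5 kcal/mol is computed as the reaction energy of the trifluoromethyl member, -52.4 kcal/mol as that of the methoxy member; the methoxy member's reaction energy is the lower of the two, by 3.9 kcal/mol.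

The reaction energies in the zero-point-corrected energy are -50.4 kcal/mol (the trifluoromethyl member) and -54.0 kcal/mol (the methoxy member), so that the methoxy member lies 3.6 kcal/mol lower.

Run the methoxy member's reaction forwards and the trifluoromethyl member's backwards, on paper: the energy of that exchange is the methoxy member's reaction energy less the trifluoromethyl member's.

The trifluoromethyl member's reaction energy shifts by -1.9 kcal/mol between electronic energy and the zero-point-corrected energy; the methoxy member's shifts by -1.6 kcal/mol; with its sign, the difference is -3.9 kcal/mol before and -3.6 kcal/mol after the change, 0.3 kcal/mol apart.

In this class, where 326 pairs of 245 reactions are counted, the median sizes are 1.8 kcal/mol for the shift of a reaction energy and 0.1 kcal/mol for the change of a difference; in eight pairs out of ten the change stays at 0.2 kcal/mol or less; a lower member can be named in electronic energy in 247 pairs: in the zero-point-corrected energy the same member is lower in 240, the other in none, and the call is too close in 7; this pair was itself counted.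

If a further pair from the class is to be judged, the difference in the zero-point-corrected energy can be put equal to the one in electronic energy, a rule that is off by 0.2 kcal/mol or less eight times out of ten; the lower member stays the lower in 240 of 247 pairs that can be ranked; the 0.1 kcal/mol of a difference compares with 1.8 kcal/mol for a reaction energy on its own: at least double; whether the harmonic treatment is right in itself, these counts do not say.

In this pair the difference changes by 0.3 kcal/mol, outside the rule's 0.2 kcal/mol; the ranking is the same both times: the methoxy member lies lower in electronic energy and in the zero-point-corrected energy.

How often such an estimate holds was counted on some computed cases of the class; for further cases it may hold less often.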